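How far has each changing bond come by the time this step reaches its saddle point? Note to self: start from the drawing, `CS[C:3]#[CH:7].C[S:5][OH:1]>>CS[C:3](=[CH2:7])[S@@:5](C)=[O:1]`, and only then go to the calculation.

As drawn, from left to right, this step is a syn addition of a sulfenic acid to an alkyne over five centres, giving the vinyl sulfoxide.

Partner A is `[CH:7]#[C:3]SC`, which bears C3 and C7, and partner B is `C[S:5][OH:1]`, which bears O1, S5 and H1. In partner A, C3 carries a sulfur with a methyl group, and C7 is the terminal carbon with its own hydrogen. In partner B, S5 carries a methyl group and O1, and H1 is bonded to O1. Reading across the arrow: C7-H1 forms, C3-S5 forms and O1-H1 breaks, while C7-C3 drops to a double bond and O1-S5 rises to a double bond. Open points: how long are these bonds at the saddle point? Does H1 move between O1 and C7 as one event? Where does the charge go? What does it cost to bend the partners into shape?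

Geometry now. The optimised saddle point has a single imaginary frequency of 776i cm-1 and C7-H1 at 1.46 Å and C3-S5 at 2.44 Å and O1-H1 at 1.15 Å at the transition state. For reference, the path starts from O1-H1 at 0.98 Å at the reactant end of the path. At the other end stand C7-H1 at 1.10 Å at the product end of the path and C3-S5 at 1.85 Å.

Lengths alone leave progress open, so a common measure is needed. The bond orders are of Wiberg's kind, in the IAO basis and the charges are IAO charges, at B3LYP-D3(BJ)/def2-SVP. On that measure, C7-H1 stands at 37% of its change in bond order at the transition state, O1-H1 stands at 37% of its change in bond order and C3-S5 stands at 41% of its change in bond order. On average the three forming and breaking bonds stand at 38% of their change in bond order, and the transition state is early. The computed structure also comes with a synchronicity of 0.96 at the transition state.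

Now the hydrogen on its own. At the transition state, O1-H1 and C7-H1 are about equally far along, and along the path O1-H1 and C7-H1 change together. What moves in the imaginary mode? Of the stretching of the three forming and breaking bonds in the imaginary mode, C7-H1 makes up 56%, and of the stretching of the three forming and breaking bonds in the imaginary mode, O1-H1 makes up 43%. Also worth writing down: the path has a single stage.

Charge next, each atom beside its own starting value. Sulfur goes from a charge of 0.33 e on S5 at the reactant end of the path to a charge of 0.59 e on S5 at the transition state. The terminal carbon goes from a charge of -0.24 e on C7 at the reactant end of the path to a charge of -0.34 e on C7 at the transition state.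

How high is the climb? Energies are given in electronic energy at ωB97X-D/def2-TZVP//B3LYP-D3(BJ)/def2-SVP in the gas phase and a barrier is counted from the complex of the two partners, unless something else is named. The calculation gives a barrier of 18.7 kcal/mol above the complex of the two partners, in electronic energy at ωB97X-D/def2-TZVP//B3LYP-D3(BJ)/def2-SVP in the gas phase. And the cost of bending each partner? The electronic distortion energy of partner A at B3LYP-D3(BJ)/def2-SVP in the gas phase, 18.4 kcal/mol, and that of partner B, 17.6 kcal/mol, are about the same. Against that distortion stands an electronic interaction energy of -31.8 kcal/mol between the two distorted partners at the transition state at B3LYP-D3(BJ)/def2-SVP in the gas phase. Where does the step end? The path closes with a reaction energy of -26.1 kcal/mol between the minima at the two ends of the path, in electronic energy at ωB97X-D/def2-TZVP//B3LYP-D3(BJ)/def2-SVP in the gas phase.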